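Two bonds have to be made in `CO[C:6]([CH:1]=[CH2:3])=[CH2:4].C1CC1[C:2](C1CC1)=[S:9]>>CO[C:6]1=[CH:1][CH2:3][C:2](C2CC2)(C2CC2)[S:9][CH2:4]1`: C3-C2 and C4-S9. Now look at what must give way. C2-S9 drops to a single bond, C3-C1 drops to a single bond, and C6-C4 drops to a single bond, while C1-C6 rises to a double bond. The product is a six-membered ring holding sulfur, with the methoxy group and both cyclopropyl groups still in place. The step drawn here, read from left to right, is a hetero-Diels-Alder reaction of a diene with a thiocarbonyl compound.

How high is the climb to the saddle point? One saddle point can carry several correct numbers, so which of them do you quote, and from which point do you count? Let us fix a convention: unless something else is named, barriers are counted from the separated molecules and given in electronic energy, in the gas phase, at ωB97M-V/def2-TZVP//B3LYP-D3(BJ)/def2-SVP. On that convention the calculation gives a barrier of 18.5 kcal/mol above the separated molecules, in electronic energy at ωB97M-V/def2-TZVP//B3LYP-D3(BJ)/def2-SVP in the gas phase.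

Now walk through the kinds of energy. What about zero-point energy? There you have a barrier of 19.7 kcal/mol above the separated molecules, in electronic energy with zero-point energy at ωB97M-V/def2-TZVP//B3LYP-D3(BJ)/def2-SVP in the gas phase. And enthalpy? Here you meet a barrier of 19.1 kcal/mol above the separated molecules, in enthalpy at ωB97M-V/def2-TZVP//B3LYP-D3(BJ)/def2-SVP in the gas phase. And free energy? You arrive at a barrier of 33.3 kcal/mol above the separated molecules, in free energy (harmonic, 1 atm) at ωB97M-V/def2-TZVP//B3LYP-D3(BJ)/def2-SVP in the gas phase. Treat the low modes differently and you read a barrier of 33.6 kcal/mol above the separated molecules, in free energy (low modes after Grimme, 1 atm) at ωB97M-V/def2-TZVP//B3LYP-D3(BJ)/def2-SVP in the gas phase.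

One more choice remains. The standard state of a dissolved species is the reference concentration at which its free energy is counted, a fixed molarity in place of a fixed pressure. Switch to it and the harmonic figure is a barrier of 31.4 kcal/mol above the separated molecules, in free energy (harmonic, 1 M) at ωB97M-V/def2-TZVP//B3LYP-D3(BJ)/def2-SVP in the gas phase. The low-mode counterpart is a barrier of 31.7 kcal/mol above the separated molecules, in free energy (low modes after Grimme, 1 M) at ωB97M-V/def2-TZVP//B3LYP-D3(BJ)/def2-SVP in the gas phase.

From where do you count? Everything so far starts at the separated molecules. The two partners also form a complex at the reactant end of the path, and from that minimum the calculation has a barrier of 22.3 kcal/mol above the complex of the two partners, in electronic energy at ωB97M-V/def2-TZVP//B3LYP-D3(BJ)/def2-SVP in the gas phase. The free-energy count from the same complex comes to a barrier of 26.7 kcal/mol above the complex of the two partners, in free energy (harmonic, 1 atm) at ωB97M-V/def2-TZVP//B3LYP-D3(BJ)/def2-SVP in the gas phase.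

How far apart do the two zeros lie? Counted from the complex of the two partners the barrier in electronic energy at B3LYP-D3(BJ)/def2-SVP in the gas phase is 5.3 kcal/mol higher than counted from the separated molecules. One caution: in a basis of this size each partner borrows the other's basis functions once the two are close, which lowers the complex and the transition state by a few kcal/mol against the separated molecules (basis-set superposition).

Where does the step lead? The path has a reaction energy that comes to -17.1 kcal/mol between the minima at the two ends of the path, in electronic energy at B3LYP-D3(BJ)/def2-SVP in the gas phase. The step has a reaction energy that comes to -21.9 kcal/mol between the minima at the two ends of the path, in electronic energy at ωB97M-V/def2-TZVP//B3LYP-D3(BJ)/def2-SVP in the gas phase.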